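Let us start with what the drawing tells us. The diene `[CH2:7]=[CH:2]/[CH:3]=[CH:6]/SC` carries a methylthio group on C6, one end of its four-carbon chain, while the other end, C7, is a plain methylene. The alkene `[CH2:5]=[CH:1]C(=O)OC` has a methyl ester group on C1, and C5 is its unsubstituted methylene end. In the product `COC(=O)[C@H:1]1[CH2:7][CH:2]=[CH:3][C@@H:6](SC)[CH2:5]1` we see a six-membered carbocycle with the ester group and the methylthio group both on ring carbons, separated by C5.

Now the bookkeeping. C7-C1 forms and C6-C5 forms. C7-C2 drops to a single bond, C3-C6 drops to a single bond, C1-C5 drops to a single bond, and C2-C3 rises to a double bond. At the saddle point the reacting atoms form a ring of six atoms, the approach is endo, and the diene is s-cis.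

All geometries we use, the saddle point and the minima on both sides, come from B3LYP-D3(BJ)/def2-SVP in the gas phase; each further level is a single point on those structures. What we leave open on the board: how high is the barrier at the geometry's own level, and what number does each of the other levels attach to the same step?

Our convention for the board is this: unless something else is named, an energy here is an electronic energy at B3LYP-D3(BJ)/def2-SVP in the gas phase, and a barrier is counted from the separated molecules.

For the climb to the saddle point we write down a 10.3 kcal/mol barrier in electronic energy above the separated molecules at B3LYP-D3(BJ)/def2-SVP in the gas phase. The other side of the step is a reaction energy of -44.0 kcal/mol in electronic energy between the separate, relaxed molecules of the two sides at B3LYP-D3(BJ)/def2-SVP in the gas phase.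

Next level on our board. Here the single points yield an 11.7 kcal/mol barrier in electronic energy above the separated molecules at PBE0-D3(BJ)/def2-TZVP//B3LYP-D3(BJ)/def2-SVP in the gas phase. As for the shift, set against B3LYP-D3(BJ)/def2-SVP, PBE0-D3(BJ)/def2-TZVP//B3LYP-D3(BJ)/def2-SVP raises the barrier, counted from the separated molecules, by 1.4 kcal/mol, both in electronic energy in the gas phase. For the ring closure as a whole we note a reaction energy of -47.4 kcal/mol in electronic energy between the separate, relaxed molecules of the two sides at PBE0-D3(BJ)/def2-TZVP//B3LYP-D3(BJ)/def2-SVP in the gas phase.

Then the third level, same basis set as the one before. Its single points come out with an 18.6 kcal/mol barrier in electronic energy above the separated molecules at ωB97X-D/def2-TZVP//B3LYP-D3(BJ)/def2-SVP in the gas phase, and with a reaction energy of -44.4 kcal/mol in electronic energy between the separate, relaxed molecules of the two sides at ωB97X-D/def2-TZVP//B3LYP-D3(BJ)/def2-SVP in the gas phase. Set against B3LYP-D3(BJ)/def2-SVP, ωB97X-D/def2-TZVP//B3LYP-D3(BJ)/def2-SVP raises the barrier, counted from the separated molecules, by 8.3 kcal/mol, both in electronic energy in the gas phase.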